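In the reaction `C[O:3][CH2:8][CH:5](N)[NH:2]C>>C[O:3][CH:5](N)[CH2:8][NH:2]C`, the reactant carries a methoxy group on C8 and a methylamino group on the neighbouring C5. A carbon-nitrogen bond forms, a carbon-oxygen bond forms, a carbon-nitrogen bond breaks and a carbon-oxygen bond breaks: this step and the other members of its class, steps that start from one molecule, taken from two public data sets and computed anew, share this pattern of bonds. Membership goes by the changing bonds and by which of them share an atom, not by what else the molecule bears; the largest member has 9 non-hydrogen atoms. The reactant is an open chain, neutral as drawn. C8 is a methylene carbon, bonded to C5 and to O3, the oxygen of the methoxy group. C5 bears one hydrogen, an amino group and N2, the nitrogen of the methylamino group, so two nitrogens sit on this carbon. N2 bears one hydrogen and one methyl group, and O3 bears one methyl group. The four reacting atoms are C5, C8, N2 and O3. C8-O3 breaks and C5-N2 breaks, while C8-N2 forms and C5-O3 forms. At the saddle point the reacting atoms form a ring of four atoms, in the order C5, N2, C8, O3. In the product the methoxy group stands on C5, which also bears the amino group and one hydrogen, so this carbon holds one nitrogen and one oxygen, and the methylamino group stands on C8, still a methylene carbon. Measured from the minimum at the reactant end of the path, the two barriers share one level, B3LYP-D3(BJ)/def2-SVP in the gas phase, which also gave geometries and harmonic frequencies; in this class one molecule passes through the saddle point. At absolute zero the vibrations still hold energy, the zero-point energy; its change up to the saddle point corrects the electronic barrier. For this step the calculation gives 79.1 kcal/mol in electronic energy and 74.5 kcal/mol with zero-point energy: its correction is -4.6 kcal/mol. 104 steps of the class are counted: their median correction is -4.0 kcal/mol, and four of five run from -4.6 kcal/mol to -2.8 kcal/mol; this step's correction lies at the lower end of that range. For a further step of the class: its electronic barrier less 4.0 kcal/mol, margin 1.2 kcal/mol: enough in at least four of five counted steps. Tried on this step: 79.1 kcal/mol with 4.0 kcal/mol taken off comes to 75.1 kcal/mol; the calculation gives 74.5 kcal/mol: 0.6 kcal/mol off, inside the margin.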